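`C=C/[CH:2]=[N+:9](\C)[CH2-:7].COC(=O)OC[C:6]#[CH:3]`

I start with the ring of five atoms where the bonds change, C2, N9, C7, C6 and C3, in this reaction: `C=C/[CH:2]=[N+:9](\C)[CH2-:7].COC(=O)OC[C:6]#[CH:3]>>C=C[C@H:2]1[N:9](C)[CH2:7][C:6](COC(=O)OC)=[CH:3]1`. Two bonds form: C2-C3 and C7-C6. C2-N9 drops to a single bond, and the triple bond C3-C6 ends as a double bond inside the new ring. C2 keeps its vinyl group and N9 keeps its methyl group.

The partner drawn there is `[CH:3]#[C:6]COC(=O)OC`. The other member brings `[CH:3]#[C:6]COCC` to the same `C=C/C=[N+](/[CH2-])C`. I fix what differs. C6 carries a methylene carbon, and that carbon carries the varied group: methoxycarbonyloxy in one member, ethoxy in the other. The group stands on neither reacting carbon. It sits one carbon away from C6, an atom that gains a bond.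

That leaves my questions. Does a group at that distance touch the barrier? In which direction, and by how much? Does it touch the new bonds?

I need energies now. Unless something else is named, an energy here is an electronic energy at ωB97M-V/def2-TZVP on geometries from B3LYP-D3(BJ)/def2-SVP in the gas phase and a barrier is counted from the separated molecules. On to the barrier: going from the methoxycarbonyloxy member to the ethoxy member raises the barrier in electronic energy above the separated molecules at ωB97M-V/def2-TZVP//B3LYP-D3(BJ)/def2-SVP in the gas phase by 1.5 kcal/mol, from -3.0 kcal/mol to -1.5 kcal/mol.

Next come the two transition states, one member at a time. I need a measure for how far a bond has come. The charges are IAO charges and the bond orders are of Wiberg's kind, in the IAO basis, at B3LYP-D3(BJ)/def2-SVP. The group stands one carbon from C6. The bond to ask about is C7-C6, then C2-C3. Does C7-C6, the new bond nearest the group, run ahead of C2-C3 in the methoxycarbonyloxy member? At the transition state of the methoxycarbonyloxy member, C7-C6 and C2-C3 are about equally far along. And in the ethoxy member? At the transition state of the ethoxy member, C7-C6 and C2-C3 are about equally far along. Where on the path do these saddle points stand? In the calculation, the transition state is early in both members.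

Now I put the two side by side, bonds and atoms alike. Across the pair, the two members are about the same in the share of its change in bond order that C2-C3 has made, the share of its change in bond order that C7-C6 has made, the charge on C2, the charge on C7, the charge on C3 and the charge on C6, all at the transition state.

I take that as it stands and move to the end of the step. The products are `C=C[C@@H]1C=C(COC(=O)OC)CN1C` and `C=C[C@@H]1C=C(COCC)CN1C`. For these two, the reaction energy in electronic energy between the separate, relaxed molecules of the two sides at ωB97M-V/def2-TZVP//B3LYP-D3(BJ)/def2-SVP in the gas phase for the methoxycarbonyloxy member, -86.1 kcal/mol, is lower than that for the ethoxy member, -84.1 kcal/mol.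

One more look at the barrier, now with the method that made the geometries: the barrier in electronic energy above the separated molecules at B3LYP-D3(BJ)/def2-SVP in the gas phase for the ethoxy member, -3.1 kcal/mol, is higher than that for the methoxycarbonyloxy member, -4.6 kcal/mol.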